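`CO[B:7](OC)[CH2:1]/[CH:8]=[CH:3]\C.FC[CH:9]=[O:4]`

Notes to self: read the groups off the drawing before anything else. B7 carries two methoxy groups and is bonded to C1, a methylene end. C1 is joined to C8, C8 is double-bonded to C3, and C3 bears a methyl group. In the other partner, C9 is the aldehyde carbon, double-bonded to O4, and it bears a fluoromethyl group. The step as drawn: `CO[B:7](OC)[CH2:1]/[CH:8]=[CH:3]\C.FC[CH:9]=[O:4]>>CO[B:7](OC)[O:4][C@@H:9](CF)[C@H:3](C)[CH:8]=[CH2:1]`.

As drawn, from left to right, this step is an allylboration of an aldehyde.

Comparing the two sides, C3-C9 forms, B7-O4 forms and C1-B7 breaks. C8-C1 rises to a double bond, while C3-C8 and O4-C9 each drop to a single bond. At the transition state the reacting atoms form a ring of six atoms, in a chair.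

The forecaster reasoned that the methoxy oxygens would donate into the empty orbital of B7 and leave it a weak Lewis acid. It reasoned that the fluoromethyl group should make C9 more electrophilic and pull the barrier down somewhat. The methyl group on C3 was expected to raise the barrier a little. The barrier was expected to come from these three effects combined.

The forecaster pictured the contact of O4 with B7 as the organizing event. It reasoned that B7 should turn tetrahedral as that contact tightened. C1-B7 was expected to lengthen only once C3-C9 had formed to a large extent, so B7-O4 should change before C1-B7. The forecaster judged the transition state to be central. It concluded that the path would run in one stage.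

Now the calculation. Barriers are counted from the complex of the two partners; unless something else is named they are given in electronic energy, in the gas phase, at B3LYP-D3(BJ)/def2-SVP. Bond orders are Wiberg bond orders in the IAO basis and charges are IAO charges.

Follow B7-O4 along the path: at 25% of the stretch of the path in which the bonds change the electronic energy at B3LYP-D3(BJ)/def2-SVP in the gas phase is 7.6 kcal/mol above the complex of the two partners, with C3-C9 at 2.55 Å (bond order 0.11), B7-O4 at 1.90 Å (0.34), C1-B7 at 1.64 Å (0.85).

Where does the transition state lie? The transition state comes at 41% of the stretch of the path in which the bonds change. The blind forecast that the transition state would be central does not hold: judged by how far the bond changes have come at the transition state, 31% on average (under 40% early, over 60% late), the transition state is early; the per cent of the stretch says where it lies on the way, which is another measure.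

How high is that point? The calculation gives a barrier of 12.5 kcal/mol in electronic energy above the complex of the two partners at ωB97M-V/def2-TZVP//B3LYP-D3(BJ)/def2-SVP in the gas phase. Beside it stands a barrier of 9.3 kcal/mol in electronic energy above the complex of the two partners at B3LYP-D3(BJ)/def2-SVP in the gas phase. The blind forecast of 15.0 kcal/mol for the barrier in electronic energy above the complex of the two partners at B3LYP-D3(BJ)/def2-SVP in the gas phase came out 5.7 kcal/mol too high.

Do B7-O4 and C1-B7 change together or one after the other? The blind forecast that B7-O4 would change before C1-B7 along the path holds: along the path B7-O4 changes before C1-B7. In numbers, B7-O4 is half changed at 41% of the stretch of the path in which the bonds change, and C1-B7 is half changed at 64% of that stretch.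

How many stages does the path have? The blind forecast that the path would run in one stage holds: the path has a single stage.

Next point, with C3-C9 and C1-B7 in view: at 76% of the stretch of the path in which the bonds change the electronic energy at B3LYP-D3(BJ)/def2-SVP in the gas phase is 6.8 kcal/mol below the complex of the two partners, with C3-C9 at 1.76 Å (bond order 0.80), B7-O4 at 1.44 Å (0.94), C1-B7 at 2.01 Å (0.31). At 76% of that stretch the path is not yet at its end: the energy there lies 28.7 kcal/mol above the minimum at the product end of the path. The step has a reaction energy in electronic energy between the minima at the two ends of the path at B3LYP-D3(BJ)/def2-SVP in the gas phase that comes to -35.5 kcal/mol.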